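Where between its two ends does the transition state of `COC(OC)[C:6]#[N+:2][N-:4][C:9](OC)=[O:8]>>COC(OC)[c:6]1[o:8][c:9](OC)[n:4][n:2]1` lie? As drawn, from left to right, this step is a ring closure of an N-acyl nitrile imine to a 1,3,4-oxadiazole. The ring closes through the carbonyl oxygen of the alkoxycarbonyl group on nitrogen, not through that group's alkoxy oxygen.

The drawing fixes what has to change. In the open chain, C6 carries a carbon with two methoxy groups and is triple-bonded to N2. N2 bears a formal positive charge and N4 a formal negative charge. N4 is joined to C9, which holds a methoxy group and the double bond to O8. The product is a five-membered ring. C6-O8 forms, and no bond is drawn as breaking. Beside it, the drawing redistributes the multiple bonds: C6-N2 drops to a double bond, N4-C9 rises to a double bond, and C9-O8 drops to a single bond.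

That leaves several questions open. How close do the two ends of the new bond stand at the saddle point? What has become of the bonds around them by then? Do the two atoms that meet change their charge on the way there?

Distance comes first. The optimised saddle point has C6-O8 measuring 2.24 Å at the transition state, and the finished ring has C6-O8 measuring 1.37 Å at the product end of the path.

For the next question, by bond order is meant the Wiberg bond order in the IAO basis, by charge the IAO charge. The new contact appears as C6-O8 with a bond order of 0.23 at the transition state, and C6-O8 stands at 19% of its change in bond order. Along the rest of the chain the calculation places C6-N2 with a bond order of 2.23, N4-C9 with a bond order of 1.17 and C9-O8 with a bond order of 1.57.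

Now the charges on the two atoms that meet. The carbon end carries 0.06 e on C6 at the reactant end of the path, next to 0.17 e on C6 at the transition state. The oxygen end carries -0.49 e on O8 at the reactant end of the path, next to -0.47 e on O8 at the transition state.

What remains is the shape of the path and the place of the saddle point on it. Along the path the bonds change in one stage. As for the opening question, this is an early transition state.

How high is the climb to that point, and where does the step end? For the energies, energies are given in electronic energy at B3LYP-D3(BJ)/def2-SVP in the gas phase and a barrier is counted from the minimum at the reactant end of the path, unless something else is named. The calculation gives a barrier of 10.2 kcal/mol above the minimum at the reactant end of the path, in electronic energy at B3LYP-D3(BJ)/def2-SVP in the gas phase. The step comes out with a -24.6 kcal/mol reaction energy between the minima at the two ends of the path, in electronic energy at B3LYP-D3(BJ)/def2-SVP in the gas phase. On the same geometries the more reliable ωB97M-V/def2-TZVP gives this step a reaction energy of -32.9 kcal/mol.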